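Let us put the step on the board: in `C[C:5](=O)[OH:9].C/[N:1]=[CH:8]/N>>C[N:1]([OH:9])[C@H:8](N)[C:5](C)=O` we have two bonds to make, C8-C5 and N1-O9, and one to break, C5-O9. The double bond C8-N1 drops to a single bond. Partner A is `C[C:5](=O)[OH:9]`, which bears C5 and O9, and partner B is `C/[N:1]=[CH:8]/N`, which bears N1 and C8.

Now we look at what sits on these atoms. C5 carries a methyl group and a carbonyl oxygen, and O9 is its hydroxyl oxygen. C8 carries a hydrogen and an amino group, and N1 carries a methyl group. So O9 leaves C5 for N1, while C5 ends up bonded to C8. At the transition state these reacting atoms form a ring of four atoms. How long are the three bonds there? Has one of the two new bonds come further than the other? Which partner hands over electrons, and what does it cost to bend each molecule into shape?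

We start with the geometry. The optimised structure has C8-C5 at 1.77 Å and N1-O9 at 1.94 Å and C5-O9 at 1.71 Å at the transition state. For scale, we set beside these C5-O9 at 1.31 Å at the reactant end of the path, then C8-C5 at 1.55 Å at the product end of the path and N1-O9 at 1.43 Å.

For progress we turn to bond orders, and the charges are IAO charges and the bond orders are of Wiberg's kind, in the IAO basis, at B3LYP-D3(BJ)/def2-SVP. Among the new bonds, C8-C5 has made 66% of its change in bond order at the transition state, and N1-O9 has made 39% of its change in bond order. C8-C5 is further along than N1-O9 at the transition state. On the breaking side, C5-O9 has made 55% of its change in bond order at the transition state. Across the whole event, on average the three forming and breaking bonds stand at 54% of their change in bond order, and the transition state is central. Along the reaction coordinate, the path has a single stage, and the saddle point carries a single imaginary frequency of 743i cm-1.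

Now the electrons. Charge passes between the molecules: partner B has given up 0.15 e of charge at the transition state, and partner A has taken up 0.15 e of charge at the transition state. The frontier orbitals offer two routes to compare, and the gap from the HOMO of partner A to the LUMO of partner B at B3LYP-D3(BJ)/def2-SVP, 8.6 eV, is larger than the gap from the HOMO of partner B to the LUMO of partner A at B3LYP-D3(BJ)/def2-SVP, 6.4 eV.

How high is all this? Energies are given in electronic energy at ωB97M-V/def2-TZVP//B3LYP-D3(BJ)/def2-SVP in the gas phase, unless something else is named, and a barrier is counted from the separated molecules. For this step we get a barrier of 92.7 kcal/mol in electronic energy above the separated molecules at ωB97M-V/def2-TZVP//B3LYP-D3(BJ)/def2-SVP in the gas phase.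

What does the bending cost? The electronic distortion energy of partner A at B3LYP-D3(BJ)/def2-SVP in the gas phase, 48.9 kcal/mol, is larger than that of partner B, 31.7 kcal/mol. Split into its parts, the 48.9 kcal/mol of electronic energy to distort partner A, the 31.7 kcal/mol of electronic energy to distort partner B and the electronic interaction energy of 5.7 kcal/mol between them add up to the barrier of 86.3 kcal/mol in electronic energy above the separated molecules at B3LYP-D3(BJ)/def2-SVP in the gas phase.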